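What can be claimed before any number is in hand? Only what the drawing shows. The reaction as drawn is `C#[C:5][CH:9](C)[OH:3].N=[C:2]=[NH:6]>>C[CH:9]=[O:3].[H]/N=[C:2](\[C:5]#C)[NH2:6]`. In `C#[C:5][CH:9](C)[OH:3]` the carbon C9 carries a methyl group, the hydroxyl oxygen O3 and the alkynyl carbon C5, and O3 carries H3. C5 is the inner carbon of a terminal triple bond. In `N=[C:2]=[NH:6]` the central carbon C2 stands between two nitrogens, each doubly bonded to it, and N6 is one of them. Which bonds must change? Two bonds form, C2-C5 and N6-H3, and two break, C9-C5 and O3-H3. C9-O3 rises to a double bond and C2-N6 drops to a single bond. C5 thus passes from C9 to C2, and H3 passes from O3 to N6. At the transition state the reacting atoms C2, C5, C9, O3, H3 and N6 form a ring of six atoms.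

What should happen, judged from these structures alone? The forecaster reasoned that N6 would be a good base and that the hydroxyl proton would be loosely held. It expected the N6-H3 bond to change before the C2-C5 bond. The forecaster argued that C2 would become more electrophilic as N6 took the proton, and that this would pull C5 in. The cleavage of C9-C5 was expected to be the expensive part. The forecaster thought the alkynyl group and the developing carbonyl on C9 would help, but that the intrinsic cost would stay high. The forecaster guessed a figure for the barrier from that intrinsic cost. The forecaster concluded that a single transition state should sit near the middle of the path. One continuous stage was expected, with no pause after the proton move.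

A sceptic wants three things checked: how high the path goes, where its saddle point lies, and how the bonds move relative to one another. Before any value can be weighed, its terms need fixing: barriers are counted from the complex of the two partners; unless something else is named they are given in electronic energy, in the gas phase, at B3LYP-D3(BJ)/def2-SVP. Bond orders are Wiberg bond orders in the IAO basis and charges are IAO charges.

Where do the atoms stand at the start of the stretch that matters? The bonds to watch are the pair to be made, C2-C5 and N6-H3, and the pair to be lost, C9-C5 and O3-H3. At 2% of the stretch of the path in which the bonds change the electronic energy at B3LYP-D3(BJ)/def2-SVP in the gas phase is 18.9 kcal/mol above the complex of the two partners, with C2-C5 at 2.35 Å (bond order 0.07), N6-H3 at 1.72 Å (0.12), C9-C5 at 1.50 Å (0.99), O3-H3 at 0.98 Å (0.75).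

How high does the path go from there? The saddle point carries a barrier in electronic energy above the complex of the two partners at B3LYP-D3(BJ)/def2-SVP in the gas phase that comes to 47.5 kcal/mol. Beside it stands a barrier in electronic energy above the complex of the two partners at ωB97M-V/def2-TZVP//B3LYP-D3(BJ)/def2-SVP in the gas phase that comes to 56.5 kcal/mol. The blind forecast of 33.0 kcal/mol for the barrier in electronic energy above the complex of the two partners at B3LYP-D3(BJ)/def2-SVP in the gas phase came out 14.5 kcal/mol too low.

Where on the path does that saddle point stand, and what does the molecule look like there? The transition state lies at 54% of the stretch of the path in which the bonds change. The same bonds are the ones to inspect at this place. At 54% of the stretch of the path in which the bonds change the electronic energy at B3LYP-D3(BJ)/def2-SVP in the gas phase is 47.5 kcal/mol above the complex of the two partners, with C2-C5 at 1.65 Å (bond order 0.72), N6-H3 at 1.40 Å (0.35), C9-C5 at 1.72 Å (0.67), O3-H3 at 1.10 Å (0.53). The blind forecast that the transition state would be central holds: judged by how far the bond changes have come, the transition state is central.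

Now the question of sequence, which a single geometry cannot answer. Turning to the two new bonds, the forecast that N6-H3 would change before C2-C5 along the path does not hold: along the path N6-H3 lags behind C2-C5. What does each of them do on its own? C2-C5 reaches half of its change at 40% of the stretch of the path in which the bonds change. N6-H3 reaches half of its change at 58% of that stretch.

And the two bonds to H3, do they move as one event or as two? Along the path N6-H3 and O3-H3 change together. At the saddle point the comparison comes out the same way: O3-H3 and N6-H3 are about equally far along at the transition state.

What of the carbon-carbon bond on the other side of C5, the one that has to be given up? Along the path C9-C5 lags behind C2-C5. C9-C5 reaches half of its change at 65% of the stretch of the path in which the bonds change. For the path as a whole, the blind forecast that the path would run in one stage holds: along the path the bonds change in one stage.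

One more look is needed, at the same bonds near the close of the stretch, to see what the atoms hold there. At 97% of the stretch of the path in which the bonds change the electronic energy at B3LYP-D3(BJ)/def2-SVP in the gas phase is 11.9 kcal/mol above the complex of the two partners, with C2-C5 at 1.46 Å (bond order 1.01), N6-H3 at 1.02 Å (0.82), C9-C5 at 2.22 Å (0.12), O3-H3 at 1.72 Å (0.08). At 97% of that stretch the path is not yet at its end: the energy there lies 22.2 kcal/mol above the minimum at the product end of the path. The step carries a -10.3 kcal/mol reaction energy in electronic energy between the minima at the two ends of the path at B3LYP-D3(BJ)/def2-SVP in the gas phase.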